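Which groups sit on or next to the reacting atoms? Here is the step as drawn, `C[C:6](=[O:9])/[CH:1]=[C:8](/C1CCCC1)[CH3:5]>>C/[C:6]([OH:9])=[CH:1]/[C:8](C1CCCC1)=[CH2:5]`, and you can read the answer off it: at one end of the chain stands the carbonyl oxygen O9 on C6, at the other end the methyl carbon C5 on C8, and C1 lies between C6 and C8.

As drawn, from left to right, this step is a [1,5] sigmatropic shift of hydrogen from a methyl group, cis to the carbonyl group, to the oxygen of an enone or enal, giving a dienol.

What is each molecule? On the left stands the enone `C[C:6](=[O:9])/[CH:1]=[C:8](\[CH3:5])C1CCCC1`, a ketone with its carbon-carbon double bond between C1 and C8. On the right stands the dienol `[CH2:5]=[C:8](/[CH:1]=[C:6](/C)[OH:9])C1CCCC1`, which carries a hydroxyl group on C6 and a methylene end at C5. Each side is one neutral molecule.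

Which bonds are new, and which are gone? H5-O9 forms, and this is the new oxygen-hydrogen bond of the hydroxyl group. H5-C5 breaks, and the methyl carbon gives up that hydrogen. What about the bonds along the chain? C5-C8 rises to a double bond, and C1-C6 rises to a double bond. C8-C1 drops to a single bond, and C6-O9 drops to a single bond.

And what else sits at these atoms? You find a methyl group on C6, a cyclopentyl ring on C8, and one hydrogen on C1.

The class is one in which one molecule becomes another; both reaction energies are taken between the reactant and the product, each at its lowest located minimum, the reactant side's energy being taken off the product side's; the geometries, the harmonic frequencies and the energies all come from one level, B3LYP-D3(BJ)/def2-SVP in the gas phase; free energies are for ideal gases at 298.15 K, each species at 1 atm. A correction of +1.4 kcal/mol leads from this step's reaction energy of 11.5 kcal/mol in electronic energy to 12.9 kcal/mol in free energy. The number of molecules stays the same, so translation and nearly all rotation carry over: the entropy term alone comes to +1.1 kcal/mol; the remaining +0.3 kcal/mol of the correction comes from zero-point energy and thermal enthalpy. Over 14,077 computed steps of every class in which one molecule becomes another (up to 26 non-hydrogen atoms), the median correction is 0.0 kcal/mol, four in five from -1.7 kcal/mol to +2.8 kcal/mol; where no class is known, nothing is added to the electronic reaction energy; keep a margin of 2.8 kcal/mol. Among 153 counted steps of this class the median correction is +1.3 kcal/mol; +0.9 kcal/mol to +1.9 kcal/mol holds four in five; the step told here stands inside that range. The class's rule gives a further step's reaction energy in free energy as its electronic reaction energy plus 1.3 kcal/mol, give or take 0.6 kcal/mol, as far as that range reaches from the median; such a margin covers the correction alone and says nothing of how accurate either reaction energy is. On this step the coarser rule adds nothing: 11.5 kcal/mol against 12.9 kcal/mol computed, 1.4 kcal/mol apart, inside the coarser rule's margin of 2.8 kcal/mol. The class's rule, worked likewise: 11.5 kcal/mol plus 1.3 kcal/mol gives 12.8 kcal/mol, 0.1 kcal/mol from the computed 12.9 kcal/mol, inside the class's margin of 0.6 kcal/mol; the nearer estimate is the class's.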